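The drawing of the step already shows which groups sit at the reacting atoms: `C[CH:1]=[N+:4]=[N-:3].COC[C:5]1=[CH:8]CCC1>>COC[C@@:5]12CCC[C@@H:8]1[C@H:1](C)[N:4]=[N:3]2`. In the diazo partner, C1 carries a methyl group and one hydrogen and is joined to N4, which leads to the terminal N3. In the alkene, C5 carries a methoxymethyl group and C8 carries one hydrogen, and both atoms belong to a five-membered carbon ring. Two bonds form, C1-C8 and N3-C5. C8-C5 drops to a single bond, and so does C1-N4. The new ring holds C1, N4, N3, C5 and C8, and C5 ends up with no hydrogen on it.

The step drawn here, read from left to right, is a 1,3-dipolar cycloaddition of a diazo compound to an alkene.

The forecaster reasoned that the methoxymethyl group on C5 would do little electronically. It reasoned that this group would raise the barrier at the quaternary centre being formed. The forecaster argued that the methyl on C1 would make the diazo partner more nucleophilic. The forecaster judged that the alkene had no electron-withdrawing group to lower the barrier. For the energy of the whole step, the forecaster reasoned that two pi bonds would be traded for two new single bonds. It thought that the charge separation of the diazo group would be relieved. It expected the new fused ring system and the lost alkene stabilisation to temper this gain. The forecaster concluded that the step would be strongly exothermic.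

The first question is the height of the saddle point. The level is ωB97M-V/def2-TZVP//B3LYP-D3(BJ)/def2-SVP in the gas phase, the energies are given in electronic energy and a barrier is counted from the separated molecules, unless something else is named. The calculation finds a barrier that comes to 14.1 kcal/mol above the separated molecules, in electronic energy at ωB97M-V/def2-TZVP//B3LYP-D3(BJ)/def2-SVP in the gas phase. The blind forecast of 19.0 kcal/mol for the barrier in electronic energy above the separated molecules at ωB97M-V/def2-TZVP//B3LYP-D3(BJ)/def2-SVP in the gas phase proved 4.9 kcal/mol too high.

That figure is only the first of several for one and the same saddle point. Zero-point energy is the vibrational energy that a molecule keeps even in its lowest quantum state. With this term included, the saddle point carries a barrier that comes to 15.7 kcal/mol above the separated molecules, in electronic energy with zero-point energy at ωB97M-V/def2-TZVP//B3LYP-D3(BJ)/def2-SVP in the gas phase. The next kind of energy gives a barrier that comes to 14.8 kcal/mol above the separated molecules, in enthalpy at ωB97M-V/def2-TZVP//B3LYP-D3(BJ)/def2-SVP in the gas phase. Going from electronic energy to enthalpy at B3LYP-D3(BJ)/def2-SVP in the gas phase moves the barrier, counted from the separated molecules, by 0.7 kcal/mol: the two values count as about the same.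

Free energy comes next, and the harmonic treatment gives a barrier that comes to 29.3 kcal/mol above the separated molecules, in free energy (harmonic, 1 atm) at ωB97M-V/def2-TZVP//B3LYP-D3(BJ)/def2-SVP in the gas phase. Going from electronic energy to free energy (harmonic, 1 atm) at B3LYP-D3(BJ)/def2-SVP in the gas phase raises the barrier, counted from the separated molecules, by 15.2 kcal/mol. Treating the low modes after Grimme gives a barrier that comes to 29.4 kcal/mol above the separated molecules, in free energy (low modes after Grimme, 1 atm) at ωB97M-V/def2-TZVP//B3LYP-D3(BJ)/def2-SVP in the gas phase. With the other standard state, the same treatment gives a barrier that comes to 27.5 kcal/mol above the separated molecules, in free energy (low modes after Grimme, 1 M) at ωB97M-V/def2-TZVP//B3LYP-D3(BJ)/def2-SVP in the gas phase. The harmonic treatment in that standard state gives a barrier that comes to 27.4 kcal/mol above the separated molecules, in free energy (harmonic, 1 M) at ωB97M-V/def2-TZVP//B3LYP-D3(BJ)/def2-SVP in the gas phase.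

There remains the place where the step leads. The step closes with a reaction energy that comes to -37.8 kcal/mol between the minima at the two ends of the path, in electronic energy at ωB97M-V/def2-TZVP//B3LYP-D3(BJ)/def2-SVP in the gas phase. A second figure is a reaction energy that comes to -30.9 kcal/mol between the minima at the two ends of the path, in electronic energy at B3LYP-D3(BJ)/def2-SVP in the gas phase. A third is a reaction energy that comes to -44.7 kcal/mol between the separate, relaxed molecules of the two sides, in electronic energy at ωB97M-V/def2-TZVP//B3LYP-D3(BJ)/def2-SVP in the gas phase. The blind forecast of -36.0 kcal/mol for the reaction energy in electronic energy between the separate, relaxed molecules of the two sides at ωB97M-V/def2-TZVP//B3LYP-D3(BJ)/def2-SVP in the gas phase proved 8.7 kcal/mol too high.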